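`C[N:4]=[N+:2]=[N-:5].c1coc([C:6]#[CH:3])n1>>C[n:4]1[n:2][n:5][c:6](-c2ncco2)[cH:3]1`

`C[N:4]=[N+:2]=[N-:5].COc1cccc([C:6]#[CH:3])c1>>COc1cccc(-[c:6]2[n:5][n:2][n:4](C)[cH:3]2)c1`

Each of the two reactions drawn here, read from left to right, is a 1,3-dipolar cycloaddition of an azide to an alkyne.

The oxazol-2-yl member and the 3-methoxyphenyl member differ at one place: the group on C6. The partner common to both is methyl azide, a methyl group on the chain of N4, N2 and N5, with the formal plus charge on N2 and the formal minus charge on N5. The other partner is a terminal alkyne, with a hydrogen on C3 and the varied group on C6. In the oxazol-2-yl member that group is an oxazole, a five-membered ring holding one oxygen and one nitrogen, attached through the ring carbon that lies between those two atoms. In the 3-methoxyphenyl member it is a benzene ring with a methoxy group meta to the alkyne. In both reactions two bonds form, N4-C3 and N5-C6, and no bond breaks as drawn. The changed group sits directly on C6, an atom that gains a bond, and C3 is its neighbour. Each product is a triazole, a five-membered ring of N4, N2, N5, C6 and C3, with the methyl group on N4, a hydrogen on C3 and the varied group on C6.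

Every barrier below is an electronic energy in the gas phase; two barriers that lie 1.0 kcal/mol or less apart count as too close to call; no structure is optimised anew for either level: the geometries are those of B3LYP-D3(BJ)/def2-SVP; for either member a barrier is the height above the separated molecules.

The oxazol-2-yl member's barrier stands at 13.6 kcal/mol and the 3-methoxyphenyl member's at 14.9 kcal/mol at B3LYP-D3(BJ)/def2-SVP: the oxazol-2-yl member has the lower one, by 1.3 kcal/mol.

At ωB97M-V/def2-TZVP one finds a barrier of 18.5 kcal/mol for the oxazol-2-yl member and of 20.5 kcal/mol for the 3-methoxyphenyl member; between the two lies a gap of 2.0 kcal/mol, the oxazol-2-yl member being the lower.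

From B3LYP-D3(BJ)/def2-SVP to ωB97M-V/def2-TZVP the oxazol-2-yl member's barrier moves by +4.9 kcal/mol and the 3-methoxyphenyl member's by +5.6 kcal/mol; the gap, the 3-methoxyphenyl member's barrier less the oxazol-2-yl member's, goes from +1.3 kcal/mol to +2.0 kcal/mol: a move of 0.7 kcal/mol.

Across 420 counted pairs of 327 reactions in this class, a barrier's move has a median size of 6.0 kcal/mol, a gap's move one of 0.4 kcal/mol, and eight of ten gaps move by no more than 0.7 kcal/mol; among the 226 pairs with a called gap at B3LYP-D3(BJ)/def2-SVP the order is the same at ωB97M-V/def2-TZVP for 192, the other way round for 1 and too close to call for 33; this pair is one of those counted.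

Where a further pair of the class comes in, the estimate of the gap at ωB97M-V/def2-TZVP is the gap at B3LYP-D3(BJ)/def2-SVP, to within 0.7 kcal/mol in eight cases of ten; the barriers themselves move at least twice as far: 6.0 kcal/mol in the median against 0.4 kcal/mol; the 0.7 kcal/mol comes from the spread of the gaps' moves and holds nothing of the error of either level.

Here the gap moves by 0.7 kcal/mol and so lies within the 0.7 kcal/mol that eight of ten keep; the order of the two holds, with the oxazol-2-yl member the lower at B3LYP-D3(BJ)/def2-SVP as at ωB97M-V/def2-TZVP.

How often such an estimate holds was counted on some computed cases of the class; for further cases it may hold less often.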